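`CN(C)[C@H]1C[C@@H:7]2[C:4](=O)[O:2][C@H:1]1[CH:9]=[CH:5]2`

The bonds that have to break are C7-C4 and C1-O2, in the step `CN(C)[C@H]1C[C@@H:7]2[C:4](=O)[O:2][C@H:1]1[CH:9]=[CH:5]2>>O=[C:4]=[O:2].CN(C)[C@H]1C[CH:7]=[CH:5][CH:9]=[CH:1]1`. As drawn, from left to right, this step is a retro-Diels-Alder loss of carbon dioxide from the bicyclic adduct of a 2-pyrone and an alkene.

The reactant `CN(C)[C@H]1C[C@H:7]2[CH:5]=[CH:9][C@@H:1]1[O:2][C:4]2=O` is a bicyclic lactone with C1 and C7 as its bridgehead carbons, each carrying one hydrogen. Three bridges of two atoms join them. The ester bridge has C4 bound to C7 and O2 bound to C1, and C4 also bears a carbonyl oxygen. The alkene bridge has C9 on C1 and C5 on C7. The saturated bridge has a methylene group on C7 and, on C1, a carbon bearing the dimethylamino group. The product side holds two molecules. One, `O=[C:4]=[O:2]`, is carbon dioxide, built from C4, O2 and the carbonyl oxygen. The other, `CN(C)[C@@H]1[CH:1]=[CH:9][CH:5]=[CH:7]C1`, is a six-membered carbon ring in which C7, C5, C9 and C1 form a conjugated diene. No sigma bond forms between atoms that were apart in the reactant: C7-C5 and C9-C1 each rise to a double bond, O2-C4 rises to a double bond, and C5-C9 drops to a single bond. C1 and C7, stereocentres in the reactant, are alkene carbons in the diene.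

Each reaction energy is the difference between the separate, relaxed molecules of the two sides: what the product side has, less what the reactant side has; a single level serves throughout, B3LYP-D3(BJ)/def2-SVP in the gas phase, for geometries and harmonic frequencies too; in this class one molecule becomes two; free energies are for ideal gases at 298.15 K, each species at 1 atm. The correction of this step is -15.4 kcal/mol: its reaction energy is -4.0 kcal/mol in electronic energy and -19.4 kcal/mol in free energy. By itself the entropy term is -13.0 kcal/mol: each of the two products has translation and rotation of its own, where the one reactant had a single share; beside the entropy term stands -2.4 kcal/mol of zero-point energy and thermal enthalpy. Taking every class together, over 8,144 computed steps in which one molecule becomes two, none larger than 24 non-hydrogen atoms, the corrections centre on a median of -15.1 kcal/mol, with four in five between -17.1 kcal/mol and -13.3 kcal/mol; for a similar step of a class not counted here: take 15.1 kcal/mol off its electronic reaction energy; margin 2.0 kcal/mol. The margin is too narrow for some kinds of splitting, though, which take off about 18 kcal/mol. -15.2 kcal/mol is the median correction of 384 counted steps of this one class; four in five of them lie from -15.6 kcal/mol to -14.8 kcal/mol; the step told here stands inside that range. The class's rule gives a further step's reaction energy in free energy as its electronic reaction energy less 15.2 kcal/mol, give or take 0.4 kcal/mol (how far that range reaches from its median); what the margin covers is the correction's spread, not the error of a reaction energy. The coarser rule, worked on this step, gives -19.1 kcal/mol where the calculation has -19.4 kcal/mol: 0.3 kcal/mol apart, inside the coarser rule's margin of 2.0 kcal/mol. The class's rule on this step: -4.0 kcal/mol less 15.2 kcal/mol gives -19.2 kcal/mol, 0.2 kcal/mol from the computed -19.4 kcal/mol, inside the class's margin of 0.4 kcal/mol; here the class's rule comes nearer.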